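`[CH2:7]=[S+:5][O-:1].C[C:8]#[C:4]CC#N`

Take the ring that the reacting atoms form at the saddle point, five atoms in all, C7, S5, O1, C8 and C4, in this step: `[CH2:7]=[S+:5][O-:1].C[C:8]#[C:4]CC#N>>C[C:8]1=[C:4](CC#N)[CH2:7][S:5][O:1]1`. What can you read off the drawing? C7 is the methylene end of the first molecule, S5 carries the formal positive charge and O1 the formal negative one. In the second molecule, C8 bears the methyl group and C4 bears the cyanomethyl group. Two bonds form: C7-C4 and O1-C8. C7-S5 drops to a single bond. C4-C8 is drawn triple on the left and double on the right. The step drawn here, read from left to right, is a 1,3-dipolar cycloaddition of a sulfine (a thiocarbonyl oxide) to an alkyne.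

The saddle point and the minima on both sides were optimised at B3LYP-D3(BJ)/def2-SVP, and every other level in this case is a single point on those geometries. So you have three questions. How high is the barrier at the geometry's own level? What does each of the other levels give for this same saddle point? And how far does each of them stand from the geometry's own level?

The level is B3LYP-D3(BJ)/def2-SVP in the gas phase, the energies are given in electronic energy and a barrier is counted from the separated molecules, unless something else is named. For the geometry's own level, the calculation gives an 11.3 kcal/mol barrier in electronic energy above the separated molecules at B3LYP-D3(BJ)/def2-SVP in the gas phase. Now take the other levels as their names run. The first shares its basis set with the geometry's own level, and there you read an 18.7 kcal/mol barrier in electronic energy above the separated molecules at B3LYP/def2-SVP//B3LYP-D3(BJ)/def2-SVP in the gas phase. The next name brings another functional and another basis set, and for it you have a 14.8 kcal/mol barrier in electronic energy above the separated molecules at M06-2X/6-31G(d)//B3LYP-D3(BJ)/def2-SVP in the gas phase. The last two levels share one basis set. The first of this pair yields a 17.6 kcal/mol barrier in electronic energy above the separated molecules at PBE0-D3(BJ)/def2-TZVP//B3LYP-D3(BJ)/def2-SVP in the gas phase. The second of the pair yields a 21.7 kcal/mol barrier in electronic energy above the separated molecules at ωB97M-V/def2-TZVP//B3LYP-D3(BJ)/def2-SVP in the gas phase.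

Now the reaction energies. What do you get for the far side of the step? The geometry's own level gives a -66.6 kcal/mol reaction energy in electronic energy between the separate, relaxed molecules of the two sides at B3LYP-D3(BJ)/def2-SVP in the gas phase. Next in your list stands a -59.8 kcal/mol reaction energy in electronic energy between the separate, relaxed molecules of the two sides at B3LYP/def2-SVP//B3LYP-D3(BJ)/def2-SVP in the gas phase. Then comes a -70.6 kcal/mol reaction energy in electronic energy between the separate, relaxed molecules of the two sides at M06-2X/6-31G(d)//B3LYP-D3(BJ)/def2-SVP in the gas phase. The pair that shares a basis set gives a -56.9 kcal/mol reaction energy in electronic energy between the separate, relaxed molecules of the two sides at PBE0-D3(BJ)/def2-TZVP//B3LYP-D3(BJ)/def2-SVP in the gas phase, and then a -54.1 kcal/mol reaction energy in electronic energy between the separate, relaxed molecules of the two sides at ωB97M-V/def2-TZVP//B3LYP-D3(BJ)/def2-SVP in the gas phase.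

What separates each barrier from the geometry's own level? Keep the same order. With B3LYP-D3(BJ)/def2-SVP as the reference, B3LYP/def2-SVP//B3LYP-D3(BJ)/def2-SVP gives a barrier, counted from the separated molecules, that is 7.4 kcal/mol higher, in electronic energy in the gas phase. Next, with B3LYP-D3(BJ)/def2-SVP as the reference, M06-2X/6-31G(d)//B3LYP-D3(BJ)/def2-SVP gives a barrier, counted from the separated molecules, that is 3.5 kcal/mol higher, in electronic energy in the gas phase. Then, with B3LYP-D3(BJ)/def2-SVP as the reference, PBE0-D3(BJ)/def2-TZVP//B3LYP-D3(BJ)/def2-SVP gives a barrier, counted from the separated molecules, that is 6.3 kcal/mol higher, in electronic energy in the gas phase. And for the final name on your list, with B3LYP-D3(BJ)/def2-SVP as the reference, ωB97M-V/def2-TZVP//B3LYP-D3(BJ)/def2-SVP gives a barrier, counted from the separated molecules, that is 10.4 kcal/mol higher, in electronic energy in the gas phase.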